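Let us start with the bonds in `N#CC[N:3]=[N+:4]=[N-:7]` and `COC(C[C:1]#[CH:6])OC`: N3 and N7, the two ends of the nitrogen chain, each have to form a new bond to carbon, the partners being C1 and C6 of the triple bond, and in the drawing nothing has to break. Now look at what each atom carries. N3 carries the cyanomethyl group and N7 carries nothing; C1 carries the chain that ends in two methoxy groups and C6 carries a hydrogen. N4 takes no new bond on either path. What does that leave open? The pairing.

You can join the substituted nitrogen N3 to the substituted carbon C1, and then N7 meets C6: that is `N#CC[N:3]=[N+:4]=[N-:7].COC(C[C:1]#[CH:6])OC>>COC(C[c:1]1[n:3](CC#N)[n:4][n:7][cH:6]1)OC`, the substituted carbon at substituted nitrogen path, with `COC(C[c:1]1[cH:6][n:7][n:4][n:3]1CC#N)OC` as its product. Or you can join N3 to C6 and N7 to C1: that is `N#CC[N:3]=[N+:4]=[N-:7].COC(C[C:1]#[CH:6])OC>>COC(C[c:1]1[n:7][n:4][n:3](CC#N)[cH:6]1)OC`, the substituted carbon at terminal nitrogen path, with `COC(C[c:1]1[cH:6][n:3](CC#N)[n:4][n:7]1)OC` as its product. Each product holds a ring of five atoms, three of them nitrogen. Keep the labels in mind: a distance called N3-C1 belongs to one path, and one called N3-C6 belongs to the other. You have two questions to carry along. How high is the barrier on each path, and how do the two transition states differ?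

Follow the substituted carbon at substituted nitrogen path to its saddle point. The optimised structure there has lengths of 2.25 Å for N3-C1 and 2.15 Å for N7-C6 at the transition state of the substituted carbon at substituted nitrogen path. Now turn to the substituted carbon at terminal nitrogen path, whose optimised structure has lengths of 2.22 Å for N3-C6 and 2.19 Å for N7-C1 at the transition state of the substituted carbon at terminal nitrogen path. One convention for what comes next: the charges are IAO charges and the bond orders are of Wiberg's kind, in the IAO basis, at B3LYP-D3(BJ)/def2-SVP. How far have the new bonds come at these two saddle points? The transition state is early in both paths.

Now the energies. Here the level is ωB97M-V/def2-TZVP//B3LYP-D3(BJ)/def2-SVP in the gas phase, energies are told in electronic energy and a barrier is measured from the separated molecules, save where something else is named. Each path has its barrier, and the barrier in electronic energy above the separated molecules at ωB97M-V/def2-TZVP//B3LYP-D3(BJ)/def2-SVP in the gas phase on the substituted carbon at terminal nitrogen path, 18.6 kcal/mol, and that on the substituted carbon at substituted nitrogen path, 17.8 kcal/mol, are about the same. What is the gap between them? The barrier in electronic energy above the separated molecules at ωB97M-V/def2-TZVP//B3LYP-D3(BJ)/def2-SVP in the gas phase of the substituted carbon at substituted nitrogen path and that of the substituted carbon at terminal nitrogen path lie 0.8 kcal/mol apart, which counts as about the same. Can you name one path over the other? The substituted carbon at substituted nitrogen path and the substituted carbon at terminal nitrogen path lie too close to name a winner. What about the two products? The reaction energy in electronic energy between the separate, relaxed molecules of the two sides at ωB97M-V/def2-TZVP//B3LYP-D3(BJ)/def2-SVP in the gas phase on the substituted carbon at terminal nitrogen path, -75.2 kcal/mol, and that on the substituted carbon at substituted nitrogen path, -75.9 kcal/mol, are about the same.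

What distinguishes the two transition states? Begin with the new bonds on one path. N7-C6 at the transition state of the substituted carbon at substituted nitrogen path, 2.15 Å, is shorter than N3-C1, 2.25 Å. In terms of progress, at the transition state of the substituted carbon at substituted nitrogen path, N7-C6 and N3-C1 are about equally far along. For the other path, at the transition state of the substituted carbon at terminal nitrogen path, N7-C1 and N3-C6 are about equally far along. Now the charges, and you start at the nitrogen ends: the two paths are about the same in the charge on N3 and the charge on N7, all at the transition state. The carbon atoms are the place to look next. The calculation places 0.00 e on C1 at the transition state of the substituted carbon at substituted nitrogen path and -0.22 e on C6. Set beside them -0.03 e on C1 at the transition state of the substituted carbon at terminal nitrogen path and -0.19 e on C6. Finally, for the method behind the geometries, the barrier in electronic energy above the separated molecules at B3LYP-D3(BJ)/def2-SVP in the gas phase on the substituted carbon at terminal nitrogen path, 12.9 kcal/mol, is higher than that on the substituted carbon at substituted nitrogen path, 11.8 kcal/mol.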